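The question is this: when `O=C=C(F)F` adds across the triple bond of `CC#CCC` to close a four-membered ring, what separates the two ways of joining them?

Both paths start from the same two molecules, `O=[C:4]=[C:1](F)F` and `CC[C:6]#[C:9]C`. In the molecule with the fluorines, C4 carries the oxygen, C1 carries both fluorine atoms, and C1 and C4 are doubly bonded. In the other molecule, C6 and C9 share the triple bond, C6 carries the ethyl group and C9 carries the methyl group. The triple bond has two different ends, and the fork lies there: each path joins C4 to one end and C1 to the other.

On the lighter-group path, drawn as `O=[C:4]=[C:1](F)F.CC[C:6]#[C:9]C>>CC[C:6]1=[C:9](C)[C:4](=O)[C:1]1(F)F`, the carbonyl carbon C4 forms a new bond to C9, the carbon with the methyl group, and C1 forms a new bond to C6. On the heavier-group path, drawn as `O=[C:4]=[C:1](F)F.CC[C:6]#[C:9]C>>CC[C:6]1=[C:9](C)[C:1](F)(F)[C:4]1=O`, the pairing is swapped: C4 forms a new bond to C6, the carbon with the ethyl group, and C1 forms a new bond to C9. On either path, C1-C4 drops to a single bond, and the triple bond between C6 and C9 drops to a double bond. The products are `CCC1=C(C)C(=O)C1(F)F` and `CCC1=C(C)C(F)(F)C1=O`. Each holds a four-membered ring of carbon atoms with a carbonyl group, a ring carbon bearing both fluorines, and a ring double bond bearing the ethyl and methyl groups. In the first product the carbon with the methyl group sits next to the carbonyl group; in the second the carbon with the ethyl group does.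

Three questions stand open. How far has each new bond come at the transition state of each path? What barrier does each path show? Can one path be named over the other at all?

Start with the lighter-group path. The bond orders are of Wiberg's kind, in the IAO basis, at B3LYP-D3(BJ)/def2-SVP. The optimised structure shows C1-C6 at 2.73 Å and C4-C9 at 1.92 Å at the transition state of the lighter-group carbon to carbonyl carbon path. C1-C6 has made 8% of its change in bond order, and C4-C9 has made 35% of its change in bond order.

Now the heavier-group path, with its swapped pair of new bonds. Here the geometry has C1-C9 at 2.76 Å and C4-C6 at 1.93 Å at the transition state of the heavier-group carbon to carbonyl carbon path. C1-C9 has made 8% of its change in bond order, and C4-C6 has made 35% of its change in bond order.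

Now for the energies. The setting, unless another is named: electronic energy, ωB97M-V/def2-TZVP//B3LYP-D3(BJ)/def2-SVP, the gas phase, with a barrier measured from the separated molecules. Both paths set out from one pair of molecules, and each has its own barrier. In the calculation, the barrier in electronic energy above the separated molecules at ωB97M-V/def2-TZVP//B3LYP-D3(BJ)/def2-SVP in the gas phase on the lighter-group carbon to carbonyl carbon path, 2.5 kcal/mol, and that on the heavier-group carbon to carbonyl carbon path, 3.3 kcal/mol, are about the same. Set as a gap, the barrier in electronic energy above the separated molecules at ωB97M-V/def2-TZVP//B3LYP-D3(BJ)/def2-SVP in the gas phase of the heavier-group carbon to carbonyl carbon path and that of the lighter-group carbon to carbonyl carbon path lie 0.8 kcal/mol apart, which counts as about the same. For the verdict, the lighter-group carbon to carbonyl carbon path and the heavier-group carbon to carbonyl carbon path lie too close to name a winner.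

What can be said of the two transition states themselves? Each path has one new bond to C4 and one to C1, and the question is which of the two has come further. C4-C9 is further along than C1-C6 at the transition state of the lighter-group carbon to carbonyl carbon path, and C4-C6 is further along than C1-C9 at the transition state of the heavier-group carbon to carbonyl carbon path. Both of the bonds named as further along end on the carbonyl carbon C4.

Where along the reaction do the two saddle points stand? The transition state is early in both paths.

The products differ in where the ethyl and methyl groups sit relative to the carbonyl group, and their energies come next. The reaction energy in electronic energy between the separate, relaxed molecules of the two sides at ωB97M-V/def2-TZVP//B3LYP-D3(BJ)/def2-SVP in the gas phase on the lighter-group carbon to carbonyl carbon path, -75.5 kcal/mol, and that on the heavier-group carbon to carbonyl carbon path, -75.6 kcal/mol, are about the same.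

Last come the barriers at the level used for the geometries, for the reader to set beside the first pair. The barrier in electronic energy above the separated molecules at B3LYP-D3(BJ)/def2-SVP in the gas phase on the lighter-group carbon to carbonyl carbon path, -1.2 kcal/mol, and that on the heavier-group carbon to carbonyl carbon path, -0.7 kcal/mol, are about the same.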